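Which bonds change when this methyl-bearing azine meets the alkene with the sulfonyl group, and how high is the barrier?

Let us start from the drawing: `C[c:1]1[n:8][cH:9][cH:7][n:2][n:5]1.CS(=O)(=O)/[CH:11]=[CH:3]/C>>CS(=O)(=O)[C@@H:11]1[C@@H:7]2[CH:9]=[N:8][C@@:1](C)([N:5]=[N:2]2)[C@H:3]1C`. In the six-membered ring, C1 carries a methyl group and stands between N5 and N8. C7 carries a hydrogen, and its ring neighbours are N2 and C9. In the alkene, C11 carries the methylsulfonyl group and C3 carries a methyl group.

As drawn, from left to right, this step is a Diels-Alder reaction of an azine with an alkene.

Two bonds form, C1-C3 and C7-C11. They link C1 and C7 through the two alkene carbons, so the drawn product is bicyclic. C3-C11 drops to a single bond. N5-N2 rises to a double bond, and N8-C9 rises to a double bond.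

What would one expect from these structures alone? The forecaster reasoned that three ring nitrogens should leave the ring electron-poor. The forecaster reasoned that the sulfonyl group should pull electron density from the double bond as well, and it concluded that such a mismatched pair would face a high barrier. The forecaster reasoned that C7 should be the more nucleophilic ring site and that C11 could accept partial bonding early, mistakenly treating C11 as the alkene's electrophilic end, which in a vinyl sulfone is the far carbon, here C3. The forecaster expected C7-C11 to change before C1-C3, which would join two substituted carbons. The forecaster expected a path in one stage, since neither partner should be polarized strongly enough to stabilize a charge-separated species. The forecaster expected a central transition state, with both forming bonds partly made.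

Now we can follow the path. Unless something else is named, an energy here is an electronic energy at B3LYP-D3(BJ)/def2-SVP in the gas phase, and a barrier is counted from the complex of the two partners. The bond orders are of Wiberg's kind, in the IAO basis and the charges are IAO charges.

Look first at the two forming bonds, C1-C3 and C7-C11: at 50% of the stretch of the path in which the bonds change the electronic energy at B3LYP-D3(BJ)/def2-SVP in the gas phase is 26.2 kcal/mol above the complex of the two partners, with C1-C3 at 2.23 Å (bond order 0.32), C7-C11 at 2.10 Å (0.39).

Where does the transition state lie? The transition state lies at 55% of the stretch of the path in which the bonds change. The blind forecast that the transition state would be central holds: the two forming bonds have made 44% of their change in bond order at the transition state, on average: by that measure (under 40% early, over 60% late) it is central; where it lies on the way, in per cent of the stretch, is another measure.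

And do C1-C3 and C7-C11 change at one time or one after the other? C1-C3 is half changed at 62% of the stretch of the path in which the bonds change, and C7-C11 is half changed at 56% of that stretch. The blind forecast that C7-C11 would change before C1-C3 along the path has the numbers leaning in its favour: they put C7-C11 ahead, though not by enough on every measure for a firm call.

As for the shape of the profile, the forecast that the path would run in one stage holds: the path runs in one stage.

How high is the barrier, then? For the same structures, the calculation arrives at a 28.3 kcal/mol barrier in electronic energy above the complex of the two partners at ωB97M-V/def2-TZVP//B3LYP-D3(BJ)/def2-SVP in the gas phase. The path itself carries a 26.4 kcal/mol barrier in electronic energy above the complex of the two partners at B3LYP-D3(BJ)/def2-SVP in the gas phase. The blind forecast of 27.0 kcal/mol for the barrier in electronic energy above the complex of the two partners at B3LYP-D3(BJ)/def2-SVP in the gas phase came out 0.6 kcal/mol too high, which counts as a hit.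

Look once more at C1-C3 and C7-C11: at 100% of the stretch of the path in which the bonds change the electronic energy at B3LYP-D3(BJ)/def2-SVP in the gas phase is 1.7 kcal/mol above the complex of the two partners, with C1-C3 at 1.72 Å (bond order 0.85), C7-C11 at 1.60 Å (0.92).

The point at 100% of that stretch is not the path's end: its energy stands 5.7 kcal/mol above the minimum at the product end of the path. The calculation gives a -4.0 kcal/mol reaction energy in electronic energy between the minima at the two ends of the path at B3LYP-D3(BJ)/def2-SVP in the gas phase. For steps of this kind the more reliable ωB97M-V/def2-TZVP puts the reaction energy about 6 kcal/mol lower than B3LYP-D3(BJ)/def2-SVP does, which would make it about -10 kcal/mol for this step.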